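Let us put the step on the board: `O=C1[O:1][CH2:3][C@@H:7]1[OH:9]>>O=C1[O:1][C@@H:7]1[CH2:3][OH:9]`.

The forecaster thought of a double migration over the carbon-carbon bond that joins C3 and C7: O1 would leave C3 for C7, and O9 would leave C7 for C3. We can read the rest off the drawing. On the left we have a four-membered ring made of the carbonyl carbon, O1, C3 and C7, and O9 is a hydroxyl oxygen on C7. On the right the ring has three members, the carbonyl carbon, O1 and C7, and C3 stands outside it as a hydroxymethyl arm that carries O9. Two bonds form, O9-C3 and C7-O1, and two break, C3-O1 and O9-C7.

The forecaster reasoned that no intermediate was implied, so both oxygens should bridge that carbon-carbon bond at once. The forecaster pictured a dyotropic exchange. The forecaster argued that a three-membered lactone should lie well above the four-membered reactant in energy, so the step should be strongly uphill. The forecaster judged that backside attack would be impossible in this geometry, so orbital overlap at the saddle point should be poor. The forecaster concluded that poor overlap and an uphill step should both add to the barrier. The forecaster reasoned that the uphill character would push the saddle point toward the product side, so the transition state should be late. It expected the breaking bonds to be long there already, with the forming bonds advanced. The forecaster guessed a figure for the barrier and a distance for each of the two breaking bonds.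

Now we turn to the calculation and take things one at a time. The level is M06-2X/def2-TZVP//B3LYP-D3(BJ)/def2-SVP in the gas phase and the energies are given in electronic energy, unless something else is named; a barrier is counted from the minimum at the reactant end of the path.

We begin with the two ends of the path, the two lactones on the board. Between them the calculation places a reaction energy of 18.6 kcal/mol in electronic energy between the minima at the two ends of the path at M06-2X/def2-TZVP//B3LYP-D3(BJ)/def2-SVP in the gas phase. How high is the pass that connects them? For that pass we have a barrier in electronic energy above the minimum at the reactant end of the path at M06-2X/def2-TZVP//B3LYP-D3(BJ)/def2-SVP in the gas phase that comes to 74.0 kcal/mol. The blind forecast of 56.0 kcal/mol for the barrier in electronic energy above the minimum at the reactant end of the path at M06-2X/def2-TZVP//B3LYP-D3(BJ)/def2-SVP in the gas phase was 18.0 kcal/mol too low.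

What does the top of the pass look like? The optimised structure has a single imaginary frequency of 472i cm-1, and the path runs in one stage.

We take the breaking bonds one at a time. For the ring oxygen on C3 the calculation has a C3-O1 distance of 1.46 Å at the reactant end of the path and a C3-O1 distance of 2.56 Å at the transition state. The forecast of 1.98 Å for C3-O1 was 0.58 Å too short. Turning to the hydroxyl oxygen on C7, we have an O9-C7 distance of 1.39 Å at the reactant end of the path and an O9-C7 distance of 1.51 Å at the transition state. The forecast of 1.96 Å for O9-C7 was 0.45 Å too long.

The two new bonds come next, and here we read an O9-C3 distance of 1.83 Å and an O9-C3 distance of 1.41 Å at the product end of the path. For the other new bond we read a C7-O1 distance of 2.22 Å at the transition state and a C7-O1 distance of 1.52 Å at the product end of the path.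

To ask how far each bond has come we need bond orders and charges, and the charges are IAO charges and the bond orders are of Wiberg's kind, in the IAO basis, at B3LYP-D3(BJ)/def2-SVP. We look at the oxygens to begin with. The ring oxygen appears as O1 with a charge of -0.35 e at the reactant end of the path and O1 with a charge of -0.55 e at the transition state. The hydroxyl oxygen appears as O9 with a charge of -0.51 e at the reactant end of the path and O9 with a charge of -0.37 e at the transition state.

Now we go bond by bond. C3-O1 stands at 83% of its change in bond order, and O9-C3 stands at 54% of its change in bond order. Of the remaining pair, O9-C7 stands at 23% of its change in bond order, and C7-O1 stands at 7% of its change in bond order. The motion across the pass carries its own weights: O9-C3 makes up 67% of the stretching of the four forming and breaking bonds in the imaginary mode, and C3-O1 makes up 26% of the stretching of the four forming and breaking bonds in the imaginary mode.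

That leaves us to place the saddle point on the path. The four forming and breaking bonds have made 42% of their change in bond order on average at the transition state. The blind forecast that the transition state would be late does not hold: the saddle point is central.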